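`Br/[CH:7]=[CH:1]/[CH:2]=[CH2:3].c1cc(C[CH:4]=[O:5])co1`

Bromine sits on C7, one end of the four-carbon chain C7, C1, C2, C3, while the other end, C3, is a bare methylene. The aldehyde carbon C4 carries a methylene group that leads to a furan ring, and O5 is its carbonyl oxygen. The step as drawn is `Br/[CH:7]=[CH:1]/[CH:2]=[CH2:3].c1cc(C[CH:4]=[O:5])co1>>Br[C@H:7]1[CH:1]=[CH:2][CH2:3][O:5][C@H:4]1Cc1ccoc1`. As drawn, from left to right, this step is a hetero-Diels-Alder reaction of a diene with a heterodienophile. C7-C4 and C3-O5 are the two new bonds, C4-O5 drops to a single bond, and C1-C2 rises to a double bond. C7-C1 and C2-C3 each drop to a single bond. The product holds a six-membered ring with O5 in it and keeps the bromine on C7.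

From these structures the forecaster reasoned that the furylmethyl group would neither withdraw nor donate strongly. With no catalyst present, the carbonyl should stay unactivated. Bromine at C7 was thought to withdraw somewhat by induction and so to raise the barrier. Trading two pi bonds for two sigma bonds should release energy. The forecaster argued that the strong carbonyl pi bond and the lost conjugation of the diene would make that release smaller than in an all-carbon case.

How high is the saddle point? For all that follows, unless the sentence names something else, read every energy as electronic energy at ωB97M-V/def2-TZVP on geometries from B3LYP-D3(BJ)/def2-SVP in the gas phase and every barrier as measured from the separated molecules. The calculation arrives at a 24.1 kcal/mol barrier in electronic energy above the separated molecules at ωB97M-V/def2-TZVP//B3LYP-D3(BJ)/def2-SVP in the gas phase. As to the height, the blind forecast of 29.0 kcal/mol for the barrier in electronic energy above the separated molecules at ωB97M-V/def2-TZVP//B3LYP-D3(BJ)/def2-SVP in the gas phase turned out 4.9 kcal/mol too high.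

The next kind of energy brings a 26.5 kcal/mol barrier in electronic energy with zero-point energy above the separated molecules at ωB97M-V/def2-TZVP//B3LYP-D3(BJ)/def2-SVP in the gas phase. Beyond that stands a 25.4 kcal/mol barrier in enthalpy above the separated molecules at ωB97M-V/def2-TZVP//B3LYP-D3(BJ)/def2-SVP in the gas phase. The free energy of activation is the free-energy difference between the saddle point and its starting point, the quantity that enters the rate constant. The harmonic treatment delivers a 40.6 kcal/mol barrier in free energy (harmonic, 1 atm) above the separated molecules at ωB97M-V/def2-TZVP//B3LYP-D3(BJ)/def2-SVP in the gas phase. For the low modes the calculation shows a 41.2 kcal/mol barrier in free energy (low modes after Grimme, 1 atm) above the separated molecules at ωB97M-V/def2-TZVP//B3LYP-D3(BJ)/def2-SVP in the gas phase. The standard state comes last: the harmonic treatment gives a 38.7 kcal/mol barrier in free energy (harmonic, 1 M) above the separated molecules at ωB97M-V/def2-TZVP//B3LYP-D3(BJ)/def2-SVP in the gas phase. With the low-mode treatment the same standard state gives a 39.3 kcal/mol barrier in free energy (low modes after Grimme, 1 M) above the separated molecules at ωB97M-V/def2-TZVP//B3LYP-D3(BJ)/def2-SVP in the gas phase.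

All of these barriers start from the separated molecules. The two partners can also meet in a complex, the minimum at the reactant end of the path, and the count can begin there. From that complex the calculation finds a 28.1 kcal/mol barrier in electronic energy above the complex of the two partners at ωB97M-V/def2-TZVP//B3LYP-D3(BJ)/def2-SVP in the gas phase. Free energy from the same complex comes to a 33.3 kcal/mol barrier in free energy (harmonic, 1 M) above the complex of the two partners at ωB97M-V/def2-TZVP//B3LYP-D3(BJ)/def2-SVP in the gas phase.

Where does the step lead? The path ends with a reaction energy of -20.6 kcal/mol in electronic energy between the minima at the two ends of the path at ωB97M-V/def2-TZVP//B3LYP-D3(BJ)/def2-SVP in the gas phase. A second level reports a reaction energy of -18.8 kcal/mol in electronic energy between the minima at the two ends of the path at B3LYP-D3(BJ)/def2-SVP in the gas phase. The calculation also reaches a reaction energy of -30.4 kcal/mol in electronic energy between the separate, relaxed molecules of the two sides at ωB97M-V/def2-TZVP//B3LYP-D3(BJ)/def2-SVP in the gas phase. The blind forecast of -17.0 kcal/mol for the reaction energy in electronic energy between the separate, relaxed molecules of the two sides at ωB97M-V/def2-TZVP//B3LYP-D3(BJ)/def2-SVP in the gas phase turned out 13.4 kcal/mol too high.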